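Which molecule gives electrons in `[CH:1]#[N+:9][CH2-:6].CS[C:2]1=[CH:5]C(=O)C=CC1=O>>CS[C@:2]12C(=O)C=CC(=O)[C@H:5]1[CH:1]=[N:9][CH2:6]2`, and how do the new bonds arise?

Begin with the frontier orbitals, and with names for the two molecules: partner A is `[CH:1]#[N+:9][CH2-:6]`, which bears C1, C6 and N9, and partner B is `CS[C:2]1=[CH:5]C(=O)C=CC1=O`, which bears C2 and C5. Partner A has the HOMO of partner A at -5.8 eV at B3LYP-D3(BJ)/def2-SVP and the LUMO of partner A at -0.5 eV at B3LYP-D3(BJ)/def2-SVP. Partner B has the HOMO of partner B at -6.5 eV at B3LYP-D3(BJ)/def2-SVP and the LUMO of partner B at -3.6 eV at B3LYP-D3(BJ)/def2-SVP. Two pairings of filled and empty orbital are open, and the gap from the HOMO of partner B to the LUMO of partner A at B3LYP-D3(BJ)/def2-SVP, 6.1 eV, is larger than the gap from the HOMO of partner A to the LUMO of partner B at B3LYP-D3(BJ)/def2-SVP, 2.2 eV. Which way charge really moves stays open until we reach the saddle point.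

The step drawn here, read from left to right, is a 1,3-dipolar cycloaddition of a nitrile ylide to an alkene.

Now read the drawing. Partner A ends in C1, a carbon bearing one hydrogen and joined to N9 by a triple bond, and in C6, a methylene end with the formal negative charge; N9 carries the formal positive charge. Partner B is a six-membered ring with two carbonyl groups. In partner B, C2 bears the methylthio group, C5 bears a hydrogen, and a double bond joins them. The drawing asks for two new bonds: C1-C5 forms and C6-C2 forms, while C5-C2 drops to a single bond and C1-N9 drops to a double bond. The product carries a five-membered ring fused to the six-membered one. Do the two new bonds arise in one stage, and what does the saddle point look like?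

Bond orders are Wiberg bond orders in the IAO basis and charges are IAO charges, at B3LYP-D3(BJ)/def2-SVP. The path has a single stage. Along the path C1-C5 changes before C6-C2. The optimised saddle point has C1-C5 at 2.24 Å and C6-C2 at 2.67 Å at the transition state. The closed ring has C1-C5 at 1.52 Å at the product end of the path and C6-C2 at 1.58 Å. Back at the saddle point, the new bonds show C1-C5 with a bond order of 0.29 at the transition state and C6-C2 with a bond order of 0.16. The existing bonds at the reacting atoms show C5-C2 with a bond order of 1.50 and N9-C6 with a bond order of 1.50. The two forming bonds have made 22% of their change in bond order on average, and the transition state is early.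

Back to your question: which molecule gives electrons? Partner A has given up 0.30 e of charge at the transition state, and partner B has taken up 0.30 e of charge at the transition state.

Energies come next, and the level is ωB97M-V/def2-TZVP//B3LYP-D3(BJ)/def2-SVP in the gas phase, the energies are given in electronic energy and a barrier is counted from the separated molecules, unless something else is named. What does it cost to bend each molecule into shape? The electronic distortion energy of partner B at B3LYP-D3(BJ)/def2-SVP in the gas phase, 5.0 kcal/mol, is smaller than that of partner A, 9.6 kcal/mol. Against that cost stands an electronic interaction energy of -19.7 kcal/mol between the two distorted partners at the transition state at B3LYP-D3(BJ)/def2-SVP in the gas phase.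

How high is the barrier? The calculation gives a -2.9 kcal/mol barrier above the separated molecules, in electronic energy at ωB97M-V/def2-TZVP//B3LYP-D3(BJ)/def2-SVP in the gas phase. Beside it stands a 4.3 kcal/mol barrier above the complex of the two partners, in electronic energy at ωB97M-V/def2-TZVP//B3LYP-D3(BJ)/def2-SVP in the gas phase. Counted from the separated molecules this barrier is negative: the two first bind to a complex 7.2 kcal/mol below them, and the saddle point still lies below where they started. And where does the step end? It ends with a reaction energy of -73.1 kcal/mol between the separate, relaxed molecules of the two sides, in electronic energy at ωB97M-V/def2-TZVP//B3LYP-D3(BJ)/def2-SVP in the gas phase.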